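In `c1ccc(C[C@H:7]([CH:4]=[CH2:3])[S:6][C:9]#[N:5])cc1>>c1ccc(C/[CH:7]=[CH:4]/[CH2:3][N:5]=[C:9]=[S:6])cc1`, C7 on the left carries a benzyl group, a vinyl group built from C4 and C3, and the sulfur S6. S6 bears the cyano group of C9 and N5, with N5 at its open end. C3 is the methylene end of the vinyl group. On the right, the benzyl group still sits on C7, and N5 is bonded to C3.

Which bonds change? N5-C3 forms and S6-C7 breaks. C7-C4 rises to a double bond, C4-C3 drops to a single bond, C9-N5 drops from a triple to a double bond, and C9-S6 rises to a double bond. At the transition state the reacting atoms form a ring of six atoms: C3, C4, C7, S6, C9 and N5.

As drawn, from left to right, this step is a [3,3]-sigmatropic rearrangement of an allylic cyanate or thiocyanate to an isocyanate or isothiocyanate.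

How high is the barrier of this step, and what happens to that number when the kind of energy, the level of theory or the medium is changed?

The setting, unless another is named: electronic energy, ωB97M-V/def2-TZVP//B3LYP-D3(BJ)/def2-SVP, the gas phase; a barrier is measured from the reactant at its lowest located minimum. The step faces a barrier of 25.4 kcal/mol in electronic energy above the reactant at its lowest located minimum at ωB97M-V/def2-TZVP//B3LYP-D3(BJ)/def2-SVP in the gas phase.

What does the kind of energy do to this number? Zero-point energy comes in with a barrier of 25.0 kcal/mol in electronic energy with zero-point energy above the reactant at its lowest located minimum at ωB97M-V/def2-TZVP//B3LYP-D3(BJ)/def2-SVP in the gas phase. Enthalpy brings a barrier of 24.5 kcal/mol in enthalpy above the reactant at its lowest located minimum at ωB97M-V/def2-TZVP//B3LYP-D3(BJ)/def2-SVP in the gas phase.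

The free energy of activation is the difference in Gibbs free energy between the saddle point and the reactant, the quantity that enters the rate constant of transition state theory. In its harmonic form the step has a barrier of 25.8 kcal/mol in free energy (harmonic, 1 atm) above the reactant at its lowest located minimum at ωB97M-V/def2-TZVP//B3LYP-D3(BJ)/def2-SVP in the gas phase. The treatment of the low modes brings a barrier of 25.5 kcal/mol in free energy (low modes after Grimme, 1 atm) above the reactant at its lowest located minimum at ωB97M-V/def2-TZVP//B3LYP-D3(BJ)/def2-SVP in the gas phase. With the other standard state, the harmonic treatment gives a barrier of 25.8 kcal/mol in free energy (harmonic, 1 M) above the reactant at its lowest located minimum at ωB97M-V/def2-TZVP//B3LYP-D3(BJ)/def2-SVP in the gas phase. The same standard state with the low modes treated apart gives a barrier of 25.5 kcal/mol in free energy (low modes after Grimme, 1 M) above the reactant at its lowest located minimum at ωB97M-V/def2-TZVP//B3LYP-D3(BJ)/def2-SVP in the gas phase.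

What do other levels of theory make of the same structures? On the geometries optimised at B3LYP-D3(BJ)/def2-SVP, the saddle point's and those of the minima on both sides, the barrier in electronic energy above the reactant at its lowest located minimum in the gas phase comes to 16.9 kcal/mol at B3LYP-D3(BJ)/def2-SVP, 16.7 kcal/mol at B3LYP/6-31G(d), 15.9 kcal/mol at B3LYP-D3(BJ)/6-31G(d), 20.7 kcal/mol at PBE0-D3(BJ)/def2-TZVP and 25.4 kcal/mol at ωB97M-V/def2-TZVP.

How does each of these stand against the level of the geometries themselves? In the first comparison, going from B3LYP-D3(BJ)/def2-SVP to B3LYP/6-31G(d)//B3LYP-D3(BJ)/def2-SVP, in electronic energy in the gas phase, moves the barrier, counted from the reactant at its lowest located minimum, by 0.2 kcal/mol, which counts as about the same. In the second, going from B3LYP-D3(BJ)/def2-SVP to B3LYP-D3(BJ)/6-31G(d)//B3LYP-D3(BJ)/def2-SVP, in electronic energy in the gas phase, moves the barrier, counted from the reactant at its lowest located minimum, by 1.0 kcal/mol, which counts as about the same. In the third, going from B3LYP-D3(BJ)/def2-SVP to PBE0-D3(BJ)/def2-TZVP//B3LYP-D3(BJ)/def2-SVP, in electronic energy in the gas phase, raises the barrier, counted from the reactant at its lowest located minimum, by 3.8 kcal/mol.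

What does a continuum medium do to the saddle point's height? In the first model, the barrier, counted from the reactant at its lowest located minimum, moves by 0.5 kcal/mol, which counts as about the same, on the way from the gas phase into a conductor-like polarizable continuum model of toluene, at B3LYP-D3(BJ)/def2-SVP, in electronic energy. In the second, the barrier, counted from the reactant at its lowest located minimum, falls by 1.5 kcal/mol on the way from the gas phase into the SMD (solvation model based on density) continuum model of toluene, at B3LYP-D3(BJ)/def2-SVP, in electronic energy. In the third, the barrier, counted from the reactant at its lowest located minimum, falls by 2.1 kcal/mol on the way from the gas phase into the SMD (solvation model based on density) continuum model of acetonitrile, at B3LYP-D3(BJ)/def2-SVP, in electronic energy.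

Where does the step lead?

The step has a -13.0 kcal/mol reaction energy in electronic energy between the minima at the two ends of the path at B3LYP-D3(BJ)/def2-SVP in the gas phase.

It has a -4.7 kcal/mol reaction energy in electronic energy between the minima at the two ends of the path at ωB97M-V/def2-TZVP//B3LYP-D3(BJ)/def2-SVP in the gas phase.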